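On seeing the structures, the forecaster thought of one concerted sigmatropic shift of an allylic amine oxide. The case is `[CH2:3]=[C:4]([CH2:1][N+:2](C)(C)[O-:5])C(C)(C)C` going to `[CH2:1]=[C:4]([CH2:3][O:5][N:2](C)C)C(C)(C)C`. The reactant has a tert-butyl group on C4, a double bond from C4 to C3, and on C1 a nitrogen, N2, that carries two methyl groups and the oxygen O5, with a formal positive charge on N2 and a formal negative charge on O5. On the way to the product, C3-O5 forms, C1-N2 breaks, C4-C1 rises to a double bond and C3-C4 drops to a single bond.

The forecaster reasoned that passing from a charge-separated reactant to a neutral product with ordinary covalent bonds should make the step strongly downhill. The forecaster concluded that such a step should have an early transition state with both partial bonds long. The forecaster argued that the oxygen should be a good nucleophile in this intramolecular setting and that the carbon-nitrogen bond to the positively charged nitrogen should be easy to stretch. The forecaster judged that both points should keep the barrier within reach of gentle heating. The tert-butyl group was thought to stand away from the two reacting ends and should change the barrier only slightly. The forecaster expected the breaking carbon-nitrogen bond to stand a little longer than the forming carbon-oxygen bond, since the breaking bond starts longer.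

The calculation locates a saddle point with a single imaginary frequency of 188i cm-1. The forming bond ends up as C3-O5 measuring 1.43 Å at the product end of the path, and the optimised structure of the saddle point has C3-O5 measuring 2.23 Å at the transition state. The forecast of 2.05 Å for C3-O5 was 0.18 Å too short. The carbon-nitrogen bond starts from C1-N2 measuring 1.53 Å at the reactant end of the path and arrives at C1-N2 measuring 2.15 Å at the transition state. For this distance, the forecast of 2.10 Å for C1-N2 was 0.05 Å too short, which counts as a hit. The forecast that the breaking bond would stand a little longer than the forming bond does not hold: C3-O5 is the longer at the saddle point.

Bond orders and charges then place the saddle point along the path. The bond orders are of Wiberg's kind, in the IAO basis and the charges are IAO charges, at B3LYP-D3(BJ)/def2-SVP. The path opens with O5 with a charge of -0.71 e at the reactant end of the path and passes the saddle point with O5 with a charge of -0.48 e at the transition state. The account of the nitrogen runs from N2 with a charge of 0.29 e at the reactant end of the path to N2 with a charge of 0.17 e at the transition state. Among the carbons of the allyl unit, the saddle point has a C4-C1 bond order of 1.39 and a C3-C4 bond order of 1.54. The two reacting bonds show a C3-O5 bond order of 0.29 and a C1-N2 bond order of 0.35. C3-O5 stands at 29% of its change in bond order, and C1-N2 stands at 61% of its change in bond order. On average the two forming and breaking bonds stand at 45% of their change in bond order. The blind forecast that the transition state would be early does not hold: the saddle point is central.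

The energies come last. What follows is electronic energy at ωB97M-V/def2-TZVP on geometries from B3LYP-D3(BJ)/def2-SVP in the gas phase wherever nothing else is named, with each barrier counted from the reactant at its lowest located minimum. The whole step carries a reaction energy in electronic energy between the separate, relaxed molecules of the two sides at ωB97M-V/def2-TZVP//B3LYP-D3(BJ)/def2-SVP in the gas phase that comes to -12.5 kcal/mol. For the height of the barrier, keeping the structures of the saddle point and of the minima on both sides as B3LYP-D3(BJ)/def2-SVP gave them, the barrier in electronic energy above the reactant at its lowest located minimum in the gas phase is 14.3 kcal/mol at B3LYP-D3(BJ)/def2-SVP, 15.7 kcal/mol at B3LYP/6-31G(d), 15.7 kcal/mol at B3LYP-D3(BJ)/6-31G(d), 25.5 kcal/mol at M06-2X/def2-TZVP and 23.9 kcal/mol at ωB97M-V/def2-TZVP. The blind forecast of 19.0 kcal/mol for the barrier in electronic energy above the reactant at its lowest located minimum at ωB97M-V/def2-TZVP//B3LYP-D3(BJ)/def2-SVP in the gas phase was 4.9 kcal/mol too low.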